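Start with what the drawing settles: `C[CH2:6][C:2][O:7]C>>C/[CH:6]=[CH:2]\[O:7]C`. On the left, C2 carries only two substituents, C6 and O7, and O7 belongs to a methoxy group. Next door, C6 carries a methyl group and two hydrogens, one of them H6. On the right, C2 carries the former H6 as well as O7, and C6 keeps the methyl group and its other hydrogen.

As drawn, from left to right, this step is a 1,2-shift of hydrogen in a singlet carbene.

The drawing also fixes the bookkeeping: H6-C6 breaks, H6-C2 forms, and C6-C2 rises to a double bond. It tells us nothing about energy. What has to be known? How high is the barrier to moving H6? Is there one answer to that, or does the answer depend on how the energy of the same structures is evaluated? Does a surrounding medium change it? And where does the step end up?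

Any honest number needs its terms fixed in advance: energies are given in electronic energy at ωB97M-V/def2-TZVP//B3LYP-D3(BJ)/def2-SVP in the gas phase, unless something else is named, and a barrier is counted from the minimum at the reactant end of the path. For the passage of H6 from C6 to C2, the calculation arrives at a 21.5 kcal/mol barrier in electronic energy above the minimum at the reactant end of the path at ωB97M-V/def2-TZVP//B3LYP-D3(BJ)/def2-SVP in the gas phase.

A sceptic asks next what that figure is tied to. The structures can stay exactly as they are while the method that evaluates them is exchanged. The barrier in electronic energy above the minimum at the reactant end of the path in the gas phase, always with the saddle point and the minima on both sides as optimised at B3LYP-D3(BJ)/def2-SVP, comes to 20.5 kcal/mol at B3LYP-D3(BJ)/def2-SVP, 23.0 kcal/mol at B3LYP-D3(BJ)/6-31G(d), 18.6 kcal/mol at PBE0-D3(BJ)/def2-SVP, 20.7 kcal/mol at ωB97X-D/def2-SVP and 21.5 kcal/mol at ωB97M-V/def2-TZVP.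

Each of these can also be measured against the level that produced the geometries. Begin with the same functional on another basis set. In electronic energy in the gas phase, the change from B3LYP-D3(BJ)/def2-SVP to B3LYP-D3(BJ)/6-31G(d)//B3LYP-D3(BJ)/def2-SVP raises the barrier, counted from the minimum at the reactant end of the path, by 2.5 kcal/mol. Now keep the basis set and exchange the functional. In electronic energy in the gas phase, the change from B3LYP-D3(BJ)/def2-SVP to PBE0-D3(BJ)/def2-SVP//B3LYP-D3(BJ)/def2-SVP lowers the barrier, counted from the minimum at the reactant end of the path, by 1.9 kcal/mol. One further functional on that basis set remains to be checked. In electronic energy in the gas phase, the change from B3LYP-D3(BJ)/def2-SVP to ωB97X-D/def2-SVP//B3LYP-D3(BJ)/def2-SVP moves the barrier, counted from the minimum at the reactant end of the path, by 0.2 kcal/mol, which counts as about the same.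

The surroundings are the last thing to test. Does a continuum around the molecule move the barrier? Two continuum models, each applied to two solvents, address that question. Going from the gas phase to a conductor-like polarizable continuum model of acetonitrile at B3LYP-D3(BJ)/def2-SVP, in electronic energy, moves the barrier, counted from the minimum at the reactant end of the path, by 0.1 kcal/mol, which counts as about the same, and going from the gas phase to the SMD (solvation model based on density) continuum model of acetonitrile at B3LYP-D3(BJ)/def2-SVP, in electronic energy, moves the barrier, counted from the minimum at the reactant end of the path, by 0.5 kcal/mol, which counts as about the same. The second solvent goes through the same test. Going from the gas phase to a conductor-like polarizable continuum model of toluene at B3LYP-D3(BJ)/def2-SVP, in electronic energy, moves the barrier, counted from the minimum at the reactant end of the path, by 0.0 kcal/mol, which counts as about the same, and going from the gas phase to the SMD (solvation model based on density) continuum model of toluene at B3LYP-D3(BJ)/def2-SVP, in electronic energy, moves the barrier, counted from the minimum at the reactant end of the path, by 0.4 kcal/mol, which counts as about the same.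

That leaves the final question, the energy of the end point against the start.

The calculation finds a reaction energy in electronic energy between the minima at the two ends of the path at B3LYP-D3(BJ)/def2-SVP in the gas phase that comes to -42.2 kcal/mol.

The step shows a reaction energy in electronic energy between the minima at the two ends of the path at ωB97M-V/def2-TZVP//B3LYP-D3(BJ)/def2-SVP in the gas phase that comes to -38.7 kcal/mol.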